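`O[C@H]1C[C@]2(C1)[NH:9][CH2:2]2`

N9-H2 has to be made and C2-H2 has to be broken in the reaction `O[C@H]1C[C@]2(C1)[NH:9][CH2:2]2>>O[C@H]1C[C@]2(C1)[NH2+:9][CH-:2]2`. The steps of one class all share one pattern of changing bonds between the same elements; in this step a hydrogen-nitrogen bond forms and a carbon-hydrogen bond breaks; the members are steps that start from one molecule, taken from two public data sets and computed anew. For the class it counts which bonds change and which of them share an atom, nothing else in the molecule; no member has more than 9 non-hydrogen atoms. The reactant, `O[C@H]1C[C@]2([CH2:2][NH:9]2)C1`, is a spiro bicycle of seven non-hydrogen atoms. A three-membered aziridine ring and a four-membered cyclobutane ring share one carbon, the spiro carbon, which carries no label here. The aziridine ring consists of that carbon, the nitrogen N9 and the methylene carbon C2. The cyclobutane ring carries a hydroxyl group on the carbon two bonds from the spiro carbon, with a methylene group on each of the two paths between them. N9 bears one hydrogen, and its two ring bonds run to C2 and to the spiro carbon. C2 bears two hydrogens, of which H2 is one, and its two ring bonds run to N9 and to the spiro carbon. The two reacting heavy atoms are directly bonded, and H2 starts on one of them and ends on the other. In the product, `O[C@H]1C[C@]2([CH-:2][NH2+:9]2)C1`, the new N9-H2 bond leaves N9 bearing two hydrogens and a formal positive charge, and the loss of C2-H2 leaves C2 bearing one hydrogen and a formal negative charge. These two formal charges stand on adjacent ring atoms, and the molecule as a whole is neutral. The two barriers told here count from the minimum at the reactant end of the path; in this class one molecule passes through the saddle point; all at B3LYP-D3(BJ)/def2-SVP, geometries and harmonic frequencies too, as an ideal gas at 298.15 K and 1 atm. From electronic to Gibbs free energy a barrier adds three changes: zero-point energy, thermal enthalpy, and entropy times minus the temperature. In electronic energy the barrier is 66.3 kcal/mol, in free energy 63.4 kcal/mol: this step's correction comes to -2.9 kcal/mol. 197 steps counted for the class: a median correction of -3.7 kcal/mol, four in five between -4.4 kcal/mol and -3.0 kcal/mol; this step's correction lies over that range. With 3.7 kcal/mol taken off, the electronic barrier met the barrier in free energy within 0.7 kcal/mol in at least four of five counted steps; the same serves for a further step of the class. The rule's answer for this step is 62.6 kcal/mol, the calculated barrier 63.4 kcal/mol; they part by 0.8 kcal/mol: outside the margin.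

How often such an estimate holds was counted on some computed cases of the class; for further cases it may hold less often.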